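Question: in the one-molecule step `CC[NH+:4]([O-:2])[CH2:7]C>>CC[NH:4][O:2][CH2:7]C`, which bonds change between the labelled atoms, and how large is its barrier?

Answer: the reacting atoms of `CC[NH+:4]([O-:2])[CH2:7]C` are N4, O2 and C7. N4 carries a hydrogen, the oxygen O2 and two ethyl groups, and C7 is the methylene carbon of one of those ethyl groups, bearing that group's methyl carbon and two hydrogens. The bonds that change in this step: a carbon-oxygen bond forms and a carbon-nitrogen bond breaks; the members of its class, steps that start from one molecule, drawn from a public data set and recomputed here, share this pattern. The class takes in which changing bonds share an atom and leaves out all else in a structure; in size the members go up to 10 non-hydrogen atoms.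

The reactant is the oxide of diethylamine, drawn as a charge pair within one neutral molecule: N4 bears the formal plus charge and O2 the formal minus charge. O2 is a terminal atom, bonded to N4 alone. Six non-hydrogen atoms stand on each side of the arrow, four carbons, one nitrogen and one oxygen, and neither side contains a ring. The three reacting atoms run in the order C7, N4, O2 in the reactant. C7-O2 forms and C7-N4 breaks in the same step, and the ethyl group of C7 changes its point of attachment from N4 to O2. In the product `CC[NH:4][O:2][CH2:7]C` the three atoms run in the order N4, O2, C7: the new C7-O2 bond makes O2 a two-coordinate ether-type oxygen between N4 and C7, and both N4 and O2 now bear zero formal charge.

The two barriers told here count from the minimum at the reactant end of the path; in this class one molecule passes through the saddle point; all at B3LYP-D3(BJ)/def2-SVP, geometries and harmonic frequencies too, as an ideal gas at 298.15 K and 1 atm. The Gibbs free energy of activation is the electronic barrier plus the changes in zero-point energy and thermal enthalpy, plus the entropy term, which is minus the temperature times the change in entropy. This step's barrier is 62.4 kcal/mol in electronic energy and 59.4 kcal/mol in free energy: a correction of -3.0 kcal/mol. -0.9 kcal/mol is the entropy term by itself: translation and nearly all rotation of the single molecule carry through to the saddle point unchanged. Four in five of 137 counted steps of the class show a correction from -3.4 kcal/mol to -0.6 kcal/mol, median -2.3 kcal/mol; this step's correction lies inside that range. With 2.3 kcal/mol taken off, the electronic barrier met the barrier in free energy within 1.7 kcal/mol in at least four of five counted steps; the same serves for a further step of the class. Here: 62.4 kcal/mol less 2.3 kcal/mol leaves 60.1 kcal/mol, against 59.4 kcal/mol computed: 0.7 kcal/mol apart, inside the margin.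

How often such an estimate holds was counted on some computed cases of the class; for further cases it may hold less often.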